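Two bonds have to be made in `C=C[CH:8]=[C:6]=O.CCO[CH:1]=[CH2:2]>>C=C[C@H:8]1[C:6](=O)[CH2:2][C@@H:1]1OCC`: C8-C1 and C6-C2. As drawn, from left to right, this step is a [2+2] cycloaddition of a ketene with an alkene to a cyclobutanone. On the left stands a ketene: C6 is its central carbon, double-bonded to oxygen on one side and to C8 on the other, and C8 bears one hydrogen and a vinyl group. The other molecule is ethyl vinyl ether, whose double bond joins C1 to C2; C1 bears one hydrogen and the ethoxy group, attached through its oxygen, and C2 is a methylene end. On the right stands a single molecule, a ketone whose ring holds four carbons. The new bond C8-C1 links the vinyl-bearing carbon to the ethoxy-bearing carbon, and the new bond C6-C2 links the carbonyl carbon to the methylene carbon. C8-C6 drops to a single bond, and C2-C1 drops to a single bond. The vinyl and ethoxy groups stand on adjacent ring atoms, C8 and C1. Both of these carbons are stereocentres, each with its configuration drawn. Both levels are run on one set of geometries, from B3LYP-D3(BJ)/def2-SVP; the comparison is of electronic energies in the gas phase; a reaction energy is the difference between the separate, relaxed molecules of the two sides. The reaction energy of this step is -15.4 kcal/mol at B3LYP/def2-SVP, -20.8 kcal/mol at B3LYP-D3(BJ)/def2-SVP: a shift of -5.4 kcal/mol. Within the class, over 85 counted steps, shifts run from -7.5 kcal/mol to -5.0 kcal/mol in eight cases of ten, with a median of -6.2 kcal/mol; this step, one of those counted, lies inside that span. Given a further step of the class, the estimate of the reaction energy at B3LYP-D3(BJ)/def2-SVP is the value at B3LYP/def2-SVP less 6.2 kcal/mol, usually to within 1.3 kcal/mol, as far as that span reaches from the median; such a margin covers the move from one level to the other and says nothing of the error left at the second. On this step: -15.4 kcal/mol less 6.2 kcal/mol gives -21.6 kcal/mol; at B3LYP-D3(BJ)/def2-SVP the calculation gives -20.8 kcal/mol, a gap of 0.8 kcal/mol, inside the margin.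

How often such an estimate holds was counted on some computed cases of the class; for further cases it may hold less often.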